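`c1ccc([N+:3](=[CH2:1])[O-:8])cc1.O=[N+]([O-])[CH:2]=[CH2:6]`

Start with what is drawn. C1 is a methylene end, double-bonded to N3. N3 carries the phenyl group and the oxygen O8, which bears the formal negative charge, while N3 itself bears the formal positive one. On the other partner, C2 carries the nitro group, and C6 is a methylene end joined to C2 by the double bond. The reaction as drawn is `c1ccc([N+:3](=[CH2:1])[O-:8])cc1.O=[N+]([O-])[CH:2]=[CH2:6]>>O=[N+]([O-])[C@@H:2]1[CH2:1][N:3](c2ccccc2)[O:8][CH2:6]1`.

As drawn, from left to right, this step is a 1,3-dipolar cycloaddition of a nitrone to an alkene.

Two new bonds are needed: C1-C2 forms and O8-C6 forms. C1-N3 drops to a single bond, and C2-C6 drops to a single bond. In the new ring N3 and O8 stay side by side, and the nitro group stays on C2.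

The forecaster reasoned that the nitro group should lower the frontier orbitals of the alkene and speed the addition. For the barrier in plain electronic energy, one would expect an addition that starts readily, because two pi bonds should become two sigma bonds with an activated alkene. The forecaster expected a downhill step. It reasoned that trading two pi bonds for two sigma bonds should pay well, and that the nitro group would be well accommodated in the product.

How high is the saddle point, then? The setting, unless another is named: electronic energy, ωB97M-V/def2-TZVP//B3LYP-D3(BJ)/def2-SVP, the gas phase, with a barrier measured from the separated molecules.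

The calculation finds a 2.9 kcal/mol barrier in electronic energy above the separated molecules at ωB97M-V/def2-TZVP//B3LYP-D3(BJ)/def2-SVP in the gas phase. The blind forecast of 12.0 kcal/mol for the barrier in electronic energy above the separated molecules at ωB97M-V/def2-TZVP//B3LYP-D3(BJ)/def2-SVP in the gas phase lies 9.1 kcal/mol over the calculated value.

That is one number for this saddle point, and the others are just as correct. The first correction brings a 4.8 kcal/mol barrier in electronic energy with zero-point energy above the separated molecules at ωB97M-V/def2-TZVP//B3LYP-D3(BJ)/def2-SVP in the gas phase. The enthalpy of activation is the heat that a mole of reactants must take up to reach the saddle point, with vibrational and thermal energy counted in. Its value here is a 4.1 kcal/mol barrier in enthalpy above the separated molecules at ωB97M-V/def2-TZVP//B3LYP-D3(BJ)/def2-SVP in the gas phase. Going on to free energy brings a 17.6 kcal/mol barrier in free energy (harmonic, 1 atm) above the separated molecules at ωB97M-V/def2-TZVP//B3LYP-D3(BJ)/def2-SVP in the gas phase. A different handling of the low modes leaves an 18.4 kcal/mol barrier in free energy (low modes after Grimme, 1 atm) above the separated molecules at ωB97M-V/def2-TZVP//B3LYP-D3(BJ)/def2-SVP in the gas phase. Changing the standard state as well gives a 16.5 kcal/mol barrier in free energy (low modes after Grimme, 1 M) above the separated molecules at ωB97M-V/def2-TZVP//B3LYP-D3(BJ)/def2-SVP in the gas phase.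

So far the count has started from the molecules apart. There is a second place to start. From there the saddle point stands at a 9.2 kcal/mol barrier in electronic energy above the complex of the two partners at ωB97M-V/def2-TZVP//B3LYP-D3(BJ)/def2-SVP in the gas phase. The same start in free energy shows an 11.4 kcal/mol barrier in free energy (low modes after Grimme, 1 M) above the complex of the two partners at ωB97M-V/def2-TZVP//B3LYP-D3(BJ)/def2-SVP in the gas phase.

Now to where the step leads. The path ends with a -32.7 kcal/mol reaction energy in electronic energy between the minima at the two ends of the path at ωB97M-V/def2-TZVP//B3LYP-D3(BJ)/def2-SVP in the gas phase. The geometry method shows a -27.3 kcal/mol reaction energy in electronic energy between the minima at the two ends of the path at B3LYP-D3(BJ)/def2-SVP in the gas phase. The relaxed molecules show a -39.4 kcal/mol reaction energy in electronic energy between the separate, relaxed molecules of the two sides at ωB97M-V/def2-TZVP//B3LYP-D3(BJ)/def2-SVP in the gas phase. The blind forecast of -30.0 kcal/mol for the reaction energy in electronic energy between the separate, relaxed molecules of the two sides at ωB97M-V/def2-TZVP//B3LYP-D3(BJ)/def2-SVP in the gas phase lies 9.4 kcal/mol over the calculated value.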